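The bonds stay the same on both sides of this step, and start and end share one drawing: `[c:3]1([c:9]([S:6][CH3:7])[cH:10]cc[cH:1]1)-[c:11]1[c:12]([S:8]C)nn([c:5]1[NH2:13])-c1c(Cl)cc(cc1Cl)C(F)(F)F`. Note to self: read the labels before anything else. The moving part is C3-C11, which joins the benzene ring, with its methylthio group on C9, to the five-membered ring, which holds the amino group on C5, the methylthio group on C12 and, on a ring nitrogen, an aryl ring bearing chlorine and trifluoromethyl groups. The motion is a turn around the bond that joins two aromatic rings, through the plane. Of the four atoms beside the axis, C9 bears a sulfur substituent, C1 bears a hydrogen, C12 bears a sulfur substituent and C5 bears an amino group. Going through the plane brings C9 past C5 and C1 past C12. Behind energies and structures stands a neural network potential named OrbMol v2.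

Working from the drawing alone, the forecaster reasoned that the amino nitrogen N13, the sulfur S8 and the sulfur S6 would hold the rings well out of plane at the outset, though short of perpendicular. The splayed outer angles of the five-membered ring seemed to ease that crowding, and a weak contact between an amino hydrogen and S6 seemed likely to pull the twist in a little. In the flat form the forecaster took S6 against the amino group as the worst contact, softened by the amino group being small and able to pyramidalize, tilt its hydrogens away or offer a hydrogen towards S6. H1 pressing on S8 counted as a moderate clash on the other side, with the methyl groups on both sulfurs free to turn away. A stretched bond, substituents bent outward on both rings and a little conjugation in the flat form were all expected to help, while the electron-poor aryl on the nitrogen was set aside as too remote to matter. The forecaster settled on a rotation that was hindered but not locked.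

Now to the calculation, energies first. The scale is gas-phase electronic energy, from the starting minimum, save where noted. The passage goes over a saddle point 16.1 kcal/mol above the start in electronic energy, and the same crossing comes to a barrier of 17.3 kcal/mol in free energy at 298 K, Grimme's treatment of low modes. The barrier comes from one initial conformer. The guess for the barrier in electronic energy, 15.0 kcal/mol, ended up 1.1 kcal/mol too low. The step also carries 14.6 kcal/mol in electronic energy for the reverse step. The end lies 1.5 kcal/mol above the start in electronic energy. In free energy at 298 K, end minus start is 2.0 kcal/mol.

Geometry next, read along the path. The twist about C3-C11 reads 6° at the top, against about 55° at the outset and about 60° at the finish. The guess for the twist at the start, 68°, lay about 13° too wide. The torsion angle C9-C3-C11-C12 is -174° at the top. Now the contacts. Where C9 passes C5, the nearest approach is S6···H13 at 2.11 Å. At the top, where C1 meets C12, H1···S8 is down to 2.17 Å. At the top the angle C3-C11-C12 comes to 125°; it is 127° at the outset and 127° at the finish. At the top the dihedral angle C7-S6-C9-C10 comes to 105°. Side groups get a line too. S6-C9 turns as well on the way. The group joined through C5-N13 turns as well. Only this passage was computed, not the one that brings C9 past C12. For these notes, the last line concerns the numbers behind all of this. The potential imitates ωB97M-V in def2-TZVPD.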